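`[H]/N=C(/C)[CH2:4][N+:8]#[C-:3]`

Two groups sit on the methylene carbon C4 in `[H]/N=C(/C)[CH2:4][N+:8]#[C-:3]>>[H]/N=C(/C)[CH2:4][C:3]#[N:8]`. One is the carbon of an imine, which also carries a methyl group and whose nitrogen carries a hydrogen. The other is the isocyano group, attached through N8, with C3 at its outer end. As drawn, N8 has the formal plus charge and C3 the formal minus. On the product side, the imine and the methyl group are untouched, and C4 now carries a cyano group attached through C3. The group has turned end for end: C4-N8 breaks and C4-C3 forms in the same step.

For anyone planning to make this compound, the questions are plain. How high is the barrier to that swap? What is the energy change between the two ends? And how far does each number differ from level to level?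

The saddle point and the minima on both sides were optimised at B3LYP-D3(BJ)/def2-SVP, in the gas phase. Every other level here is a single point on those geometries. Barriers are counted from the minimum at the reactant end of the path; unless something else is named they are given in electronic energy, in the gas phase, at B3LYP-D3(BJ)/def2-SVP.

For the swap itself, the calculation finds a barrier of 42.6 kcal/mol in electronic energy above the minimum at the reactant end of the path at B3LYP-D3(BJ)/def2-SVP in the gas phase. Between the two ends, it comes to a -20.8 kcal/mol reaction energy in electronic energy between the minima at the two ends of the path at B3LYP-D3(BJ)/def2-SVP in the gas phase.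

Now take the dispersion term off the energy. That leaves a barrier of 42.7 kcal/mol in electronic energy above the minimum at the reactant end of the path at B3LYP/def2-SVP//B3LYP-D3(BJ)/def2-SVP in the gas phase. For the two ends, the figure is a -21.1 kcal/mol reaction energy in electronic energy between the minima at the two ends of the path at B3LYP/def2-SVP//B3LYP-D3(BJ)/def2-SVP in the gas phase. What does that term do to the barrier? At B3LYP-D3(BJ)/def2-SVP, in electronic energy, the D3(BJ) dispersion term moves the barrier, counted from the minimum at the reactant end of the path, by 0.1 kcal/mol, which counts as about the same.

The last level changes both the functional and the basis set. Its barrier comes out as a barrier of 37.3 kcal/mol in electronic energy above the minimum at the reactant end of the path at ωB97M-V/def2-TZVP//B3LYP-D3(BJ)/def2-SVP in the gas phase. For the two ends, it gives a -21.1 kcal/mol reaction energy in electronic energy between the minima at the two ends of the path at ωB97M-V/def2-TZVP//B3LYP-D3(BJ)/def2-SVP in the gas phase. Set against B3LYP-D3(BJ)/def2-SVP, ωB97M-V/def2-TZVP//B3LYP-D3(BJ)/def2-SVP lowers the barrier, counted from the minimum at the reactant end of the path, by 5.4 kcal/mol, both in electronic energy in the gas phase.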